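In `C1COC([C:1]2=[CH:9][CH:2]=[CH:3][CH2:4][S:5]2)O1>>C1COC([C:1](=[S:5])/[CH:9]=[CH:2]\[CH:3]=[CH2:4])O1`, C1 carries the dioxolane ring through that ring's acetal carbon, which stands between two oxygen atoms, and C1 is also bonded to S5. The step drawn here, read from left to right, is a six-electron ring opening of a 2H-thiopyran, in which the bond from sulfur to the saturated ring carbon breaks, to an open-chain thiocarbonyl compound with a cis middle double bond. The six-membered ring of the reactant runs C1, C9, C2, C3, C4, S5, with double bonds drawn between C1 and C9 and between C2 and C3. C4 is the methylene carbon of this ring: it bears two hydrogen atoms and is bonded to S5 and C3. C9, C2 and C3 bear one hydrogen atom each, and S5 has no substituent beyond its two ring bonds. S5-C4 breaks. S5-C1 rises to a double bond, and C1-C9 drops to a single bond. C2-C9 rises to a double bond, and C2-C3 drops to a single bond. C3-C4 rises to a double bond. In the product, C1 bears the thiocarbonyl sulfur S5, the dioxolane ring and the open chain, and C4 is a terminal methylene carbon. Both barriers are electronic energies in the gas phase, counted from the reactant at its lowest located minimum, on geometries from B3LYP-D3(BJ)/def2-SVP. +7.8 kcal/mol: by so much this step's barrier moves from B3LYP-D3(BJ)/def2-SVP, 26.8 kcal/mol, to ωB97M-V/def2-TZVP, 34.6 kcal/mol. The moves of 290 steps computed alike in its class have the median +8.0 kcal/mol; between +7.2 kcal/mol and +8.5 kcal/mol fall eight of ten moves: this step lies inside that span. For a next step computed alike expect the barrier at ωB97M-V/def2-TZVP within 0.8 kcal/mol of its barrier at B3LYP-D3(BJ)/def2-SVP plus the class's median: the sum lay that near in eight of ten or more of the steps counted. With nothing added this step's barriers at B3LYP-D3(BJ)/def2-SVP and at ωB97M-V/def2-TZVP lie 7.8 kcal/mol apart; the sum comes to 34.8 kcal/mol with the median, 0.2 kcal/mol away: within the allowance. This step is itself among the 290 steps counted.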